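The forecaster saw the drawn structures, the bonds that change, the level and the medium. It saw no length, no bond order and no energy from the calculation. The starting molecule is `C[C:4](=[O:5])[O:6][CH2:3][CH2:8][S@](C)=O`, an acetate whose alkoxy carbon C3 is joined to C8, and C8 bears both the sulfinyl group and the hydrogen H8. The products are `CC(=O)O` and `C=C[S@](C)=O`.

What must happen can be read off the drawings. H8-C8 breaks and H8-O5 forms, which moves the hydrogen to the carbonyl oxygen of the ester. C3-O6 breaks, which frees the acid. C8-C3 rises to a double bond, C4-O5 drops to a single bond, and C4-O6 rises to a double bond. The reacting atoms H8, C8, C3, O6, C4 and O5 close a ring of six atoms at the transition state.

How would the barrier be reached from the structures alone? The forecaster reasoned that all changes would take place in one cyclic pass with no charged intermediate. It reasoned that the sulfinyl group on C8 should steady negative charge gathering there as H8 departs. The forecaster expected this to bring the barrier below that of an ester lacking such a group. It thought that the link between the new double bond and the sulfinyl group would pull the barrier down further.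

What of the geometry? The forecaster expected the hydrogen transfer to run in front of the carbon-oxygen cleavage. H8-C8 should then be clearly stretched at the saddle point, and H8-O5 should already be fairly short. As to the overall look, the forecaster pictured a transition state that would be central.

Now the optimised saddle point, beginning with the hydrogen. At the start of the path the calculation has H8-C8 measuring 1.10 Å at the reactant end of the path. The saddle point shows H8-C8 measuring 1.48 Å at the transition state. On this breaking bond, the forecast of 1.38 Å for H8-C8 is 0.10 Å shorter than the calculated value and counts as a hit.

Where does the hydrogen stand relative to its new partner? The computed structure has H8-O5 measuring 1.15 Å, and the finished acid has H8-O5 measuring 0.97 Å at the product end of the path. The blind forecast of 1.24 Å for H8-O5 at the transition state is 0.09 Å longer than the calculated value and counts as a hit.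

The third bond is the one between the alkoxy carbon and the ester oxygen. It goes from C3-O6 measuring 1.43 Å at the reactant end of the path to C3-O6 measuring 1.79 Å at the transition state.

How far has each bond come? Here bond orders are Wiberg bond orders in the IAO basis and charges are IAO charges, at B3LYP-D3(BJ)/def2-SVP. By that count, H8-C8 has covered 63% of the way to its product bond order at the transition state, and H8-O5 has covered 60% of the way to its product bond order. For the carbon-oxygen bond, C3-O6 has covered 45% of the way to its product bond order. Over the set, the three forming and breaking bonds have made 56% of their change in bond order on average. Concerning the place of the saddle point along the path, the blind forecast that the transition state would be central holds: this is a central transition state.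

What moves in the mode that carries the molecule across? The saddle point has a single imaginary frequency of 1078i cm-1. Within that mode, H8-C8 makes up 54% of the stretching of the three forming and breaking bonds in the imaginary mode, while C3-O6 makes up 3% of the stretching of the three forming and breaking bonds in the imaginary mode.

How high is the climb? For what comes next, energies are given in free energy (low modes after Grimme, 1 atm) at ωB97M-V/def2-TZVP//B3LYP-D3(BJ)/def2-SVP in the gas phase, unless something else is named, and a barrier is counted from the reactant at its lowest located minimum. The calculation arrives at a barrier in free energy (low modes after Grimme, 1 atm) above the reactant at its lowest located minimum at ωB97M-V/def2-TZVP//B3LYP-D3(BJ)/def2-SVP in the gas phase that comes to 43.6 kcal/mol. For this height, the blind forecast of 43.0 kcal/mol for the barrier in free energy (low modes after Grimme, 1 atm) above the reactant at its lowest located minimum at ωB97M-V/def2-TZVP//B3LYP-D3(BJ)/def2-SVP in the gas phase lies 0.6 kcal/mol under the calculated value and counts as a hit.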